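Which bonds have to be made and broken in `COC(OC)c1cc[c:9]([O:5][C:1](SC)=[S:3])cc1>>COC(OC)c1cc[c:9]([S:3][C:1](SC)=[O:5])cc1`? C9-S3 forms and C9-O5 breaks. The step drawn here, read from left to right, is a 1,3 shift of an aryl group from oxygen to sulfur in O-aryl thiono compounds.

What is the reactant? In `COC(OC)c1cc[c:9]([O:5][C:1](=[S:3])SC)cc1`, a six-membered benzene ring carries two substituents on opposite ring carbons, para to each other. One of these ring carbons bears the dimethoxymethyl group, whose central carbon holds one hydrogen and two methoxy groups. The other ring carbon is C9, and both of its ring neighbours bear hydrogen.

What stands at the reacting atoms? C9 is bonded to O5, and O5 links the ring to C1. Three groups surround C1: O5 by a single bond, S3 by a double bond, and a methylsulfanyl group by a single bond through its sulfur. S3 is bonded to C1 alone. Along the chain of C9, O5, C1 and S3, the atoms C9 and S3 stand three bonds apart in the reactant.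

What is new in the product? In `COC(OC)c1cc[c:9]([S:3][C:1](=[O:5])SC)cc1`, C9 bears S3, and S3 links the ring to C1. O5-C1 rises to a double bond, and C1-S3 drops to a single bond. O5 is now bonded to C1 alone. Reactant and product are isomers, and neither carries a formal charge.

On geometries from B3LYP-D3(BJ)/def2-SVP throughout: electronic energies in the gas phase, with barriers from the reactant at its lowest located minimum. 44.4 kcal/mol at M06-2X/def2-TZVP, 41.9 kcal/mol at ωB97M-V/def2-TZVP: this step's barrier moves by -2.5 kcal/mol between the two. In its class 253 steps are computed alike, median move -2.6 kcal/mol; eight of ten moves range from -2.8 kcal/mol to -2.4 kcal/mol: this step lies inside that span. On a next step computed alike the M06-2X/def2-TZVP barrier and the class's median together estimate the barrier that ωB97M-V/def2-TZVP would give, allowance 0.2 kcal/mol: eight of ten or more of the counted steps lay inside. With no median added, this step's two barriers, 44.4 kcal/mol and 41.9 kcal/mol, are 2.5 kcal/mol apart; the sum comes to 41.8 kcal/mol with the median, 0.1 kcal/mol away: within the allowance. This step is one of the 253 steps counted.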